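Which bonds change when these two molecules meet, and how high is the barrier to that change?

Start with what sits on the reacting atoms in `CO[CH:3]=[C:9]=O.C[C:8](F)=[C:6]=O>>CO[C@@H:3]1[C:9](=O)[C@@:8](C)(F)[C:6]1=O`: C3 bears a methoxy group and a hydrogen, C8 bears a fluorine and a methyl group, and C9 and C6 each bear one oxygen. As drawn, from left to right, this step is a [2+2] cycloaddition of two ketenes to a cyclobutane-1,3-dione.

Take the two partners in turn. In `CO[CH:3]=[C:9]=O` the chain of double bonds runs from C3 through C9 to the oxygen, and C9 is the carbonyl carbon, with C3 as its substituted end. In `C[C:8](F)=[C:6]=O` the chain runs from C8 through C6 to the oxygen, and C6 is the carbonyl carbon, with C8 as its substituted end. Neither partner holds a ring.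

Two bonds form, and each joins the substituted end of one partner to the carbonyl carbon of the other. C3-C6 forms between the methoxy-bearing carbon and the carbonyl carbon of the second partner. C9-C8 forms between the carbonyl carbon of the methoxy partner and the carbon that bears the fluorine. C3-C9 drops to a single bond, and C8-C6 drops to a single bond.

What is new in `CO[C@H:3]1[C:6](=O)[C@:8](C)(F)[C:9]1=O` is a four-membered ring of C3, C9, C8 and C6, all carbon. C3 now bears its methoxy group and hydrogen beside two ring bonds, C8 its fluorine and methyl group beside two ring bonds, and C9 and C6 are ring carbonyl carbons. The drawing marks a configuration at C3 and at C8.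

Both barriers are electronic energies in the gas phase, counted from the complex of the two partners, on geometries from B3LYP-D3(BJ)/def2-SVP. From the separated molecules this step's barrier at B3LYP-D3(BJ)/def2-SVP reads -2.5 kcal/mol: the minus sign means that the saddle point lies below them; they first bind to a complex 5.5 kcal/mol below them, and from that complex the barriers here are counted. The depth of the complex is no sharp number here: in a double-zeta basis close partners borrow each other's basis functions, and that lowers both the complex and the transition state by a few kcal/mol against the separated molecules. Between B3LYP-D3(BJ)/def2-SVP and ωB97M-V/def2-TZVP this step's barrier moves by +2.1 kcal/mol: from 3.0 kcal/mol to 5.1 kcal/mol. That move has a median of +2.5 kcal/mol in its class (102 steps computed alike) and runs from +1.8 kcal/mol to +3.6 kcal/mol in eight of ten: this step lies inside that span. The barrier at B3LYP-D3(BJ)/def2-SVP with the class's median added came within 1.1 kcal/mol of the barrier at ωB97M-V/def2-TZVP in eight of ten or more of these steps: allow for as much on a next step of the class. This step's own sum, 5.5 kcal/mol, misses its barrier at ωB97M-V/def2-TZVP by 0.4 kcal/mol: within the allowance; without the median added the miss is 2.1 kcal/mol; this step is itself among the 102 steps counted.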